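Two bonds have to be made and one broken in the step `C/[CH:2]=[N:8]\N.C[N:5](C)[C:7]#N>>C[C@@H:2]([N:8](N)[C:7]#N)[N:5](C)C`. N5-C2 forms. C7-N8 forms. N5-C7 breaks. C2-N8 drops to a single bond. By its class are meant the steps of two public data sets, computed anew, that share its pattern of bonds formed, broken and changed in order between the same elements. One reactant, `C/[CH:2]=[N:8]\N`, is the hydrazone of acetaldehyde. Its C2 carries a methyl group and one hydrogen and is joined by a double bond to N8, and N8 carries an amino group with two hydrogens on its nitrogen. The other reactant, `C[N:5](C)[C:7]#N`, is dimethylcyanamide. Its N5 carries two methyl groups and is joined by a single bond to C7, the carbon of a cyano group. The terminal nitrogen of that cyano group bears no label: its triple bond to C7 is drawn the same on both sides of the arrow. Neither molecule carries a formal charge. Four atoms react: C2 and N8 of the hydrazone, N5 and C7 of the cyanamide. The single bond between N5 and C7 is cut, and its two ends go to the two ends of the double bond: N5 to C2, and C7 to N8. At the saddle point the reacting atoms form a ring of four atoms, running C2, N8, C7, N5. No hydrogen changes its place in the step, and the methyl groups stay on the atoms that carry them in the reactants. In the product, `C[C@@H:2]([N:8](N)[C:7]#N)[N:5](C)C`, C2 bears a dimethylamino group beside its methyl group and hydrogen, and it is a stereocentre, drawn as one enantiomer. N8 bears a cyano group beside its amino group, and the product is an open chain with no ring. On geometries from B3LYP-D3(BJ)/def2-SVP throughout: electronic energies in the gas phase, with barriers from the separated molecules. Between M06-2X/def2-TZVP and ωB97M-V/def2-TZVP this step's barrier moves by -1.7 kcal/mol: from 53.3 kcal/mol to 51.6 kcal/mol. That move has a median of -0.8 kcal/mol in its class (106 steps computed alike) and runs from -1.7 kcal/mol to 0.0 kcal/mol in eight of ten: this step lies at the lower edge of that span. In eight of ten or more of these steps the class's median, added to the barrier at M06-2X/def2-TZVP, gave the barrier at ωB97M-V/def2-TZVP to within 0.9 kcal/mol: on a next step of the class computed alike allow for that much. This step's own sum, 52.5 kcal/mol, misses its barrier at ωB97M-V/def2-TZVP by 0.9 kcal/mol: within the allowance; taken as it is, the barrier at M06-2X/def2-TZVP misses that at ωB97M-V/def2-TZVP by 1.7 kcal/mol; this step is one of the 106 steps counted.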